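What exactly changes when a hydrogen of the methyl group in this enal ends up on the oxygen, and how far apart does the calculation put the two sides?

Start from the drawing and from the groups at the reacting atoms: `FC(F)(F)c1ccc(/[C:3]([CH3:7])=[CH:4]/[CH:6]=[O:9])cc1>>FC(F)(F)c1ccc([C:3](=[CH2:7])/[CH:4]=[CH:6]\[OH:9])cc1`.

As drawn, from left to right, this step is a [1,5] sigmatropic shift of hydrogen from a methyl group, cis to the carbonyl group, to the oxygen of an enone or enal, giving a dienol.

On the left stands an enal, with C6 as its aldehyde carbon and O9 as its carbonyl oxygen. Its carbon-carbon double bond runs from C4, next to the aldehyde carbon, to C3. C3 also bears the methyl carbon C7, which holds H7, and a phenyl ring with a trifluoromethyl group para to C3.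

On the right stands a dienol, an isomer of the enal and, like it, one molecule. C7 is now a methylene end, and O9 is a hydroxyl oxygen on C6.

H7-O9 is the new bond on the product side, and H7-C7 breaks. The chain C7, C3, C4, C6, O9 has five atoms, with H7 bonded to one end of it on the left and to the other end on the right. Along that chain, C3-C7 rises to a double bond and C4-C6 rises to a double bond, while C3-C4 drops to a single bond and C6-O9 drops to a single bond.

The class is one in which one molecule becomes another; a reaction energy here is the product side's energy less the reactant side's, taken between the reactant and the product, each at its lowest located minimum; the geometries, the harmonic frequencies and the energies all come from one level, B3LYP-D3(BJ)/def2-SVP in the gas phase; 298.15 K, every species an ideal gas at 1 atm.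

This step has an electronic reaction energy of 8.8 kcal/mol; in free energy it stands at 9.9 kcal/mol: a correction of +1.1 kcal/mol.

+0.7 kcal/mol is the entropy term by itself: with the count of molecules unchanged, translation carries over and rotation nearly so; the rest of the correction, +0.4 kcal/mol, is zero-point energy and thermal enthalpy.

Class aside, over 14,077 computed steps in which one molecule becomes another, none larger than 26 non-hydrogen atoms, 0.0 kcal/mol is the median correction, and from -1.7 kcal/mol to +2.8 kcal/mol lie four in five; so a step of no known class is estimated by its electronic reaction energy unchanged, with 2.8 kcal/mol as the margin.

The 153 steps counted for this class have their median correction at +1.3 kcal/mol, and four in five of the corrections lie between +0.9 kcal/mol and +1.9 kcal/mol; this step lies inside that range.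

The class's rule gives a further step's reaction energy in free energy as its electronic reaction energy plus 1.3 kcal/mol, give or take 0.6 kcal/mol, that range's farthest reach from its median; both margins are on the correction between the two kinds of energy, neither on the level's own error.

This step by the coarser rule: 8.8 kcal/mol unchanged, against 9.9 kcal/mol from the calculation, a gap of 1.1 kcal/mol, inside that rule's margin of 2.8 kcal/mol.

Worked with the class's median, 8.8 kcal/mol plus 1.3 kcal/mol comes to 10.1 kcal/mol, 0.2 kcal/mol from the computed 9.9 kcal/mol, inside the class's margin of 0.6 kcal/mol; the nearer estimate is the class's.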